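The forecaster thought first of a positive nitrogen and a negative oxygen on the same molecule. The reaction as drawn is `N#Cc1ccc([NH2+:8]/[C:4](=C\F)[O-:1])cc1.[OH2:7]>>N#Cc1ccc([NH:8]/[C:4](=C\F)[OH:1])cc1.[OH2:7]`.

The step drawn here, read from left to right, is a proton transfer step of an addition of a nitrogen nucleophile to a heterocumulene (the proton moves in the zwitterion over one relay molecule).

Partner A is `N#Cc1ccc([NH2+:8]/[C:4]([O-:1])=C\F)cc1`, which bears O1, H8, C4 and N8, and partner B is `[OH2:7]`, which bears H7 and O7.

What does the drawing show? A cyano group stands para to N8 on the ring, and N8 is joined to C4. C4 bears O1 and a double bond to a carbon that carries fluorine. On the left, N8 holds H8 and one further hydrogen under a formal positive charge, while O1 has a formal negative charge and no hydrogen. On the right, N8 is neutral and O1 is a hydroxyl oxygen. Two bonds form, H8-O7 and O1-H7, and two break, H8-N8 and O7-H7. Water stands on both sides of the arrow, with its hydrogens exchanged.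

What might one say from the structures alone? The forecaster pictured the water taking H8 from N8 and handing H7 to O1 in one concerted motion. It reasoned that the cyano-bearing ring would make N8 a poor place to keep a proton. It argued that O1 would be strongly basic toward a proton delivered through the water. The forecaster judged the neutral enol to be clearly lower in energy than the zwitterion. It concluded that the transition state would be early, with H8-N8 stretched and O1-H7 still long. The forecaster guessed a length for each of these two bonds and a barrier, which it pictured as mostly the cost of compressing the cyclic arrangement.

Does anything stand between the two ends? The path runs in one stage, and the saddle point carries a single imaginary frequency of 1271i cm-1.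

Which atoms carry that motion? H8-N8 makes up 43% of the stretching of the four forming and breaking bonds in the imaginary mode, and H8-O7 makes up 39% of the stretching of the four forming and breaking bonds in the imaginary mode. For the other pair, O1-H7 makes up 11% of the stretching of the four forming and breaking bonds in the imaginary mode, and O7-H7 makes up 7% of the stretching of the four forming and breaking bonds in the imaginary mode.

How long is the bond at the nitrogen? The calculation starts from an H8-N8 distance of 1.05 Å at the reactant end of the path and then has an H8-N8 distance of 1.30 Å at the transition state. The forecast of 1.18 Å for H8-N8 was 0.12 Å too short.

And the new bond at O1? Its end point is an O1-H7 distance of 1.00 Å at the product end of the path, and the optimised structure has an O1-H7 distance of 1.37 Å at the transition state. The forecast of 1.30 Å for O1-H7 was 0.07 Å too short, which counts as a hit.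

Two bonds remain, both at O7. The transition state has an H8-O7 distance of 1.22 Å beside an O7-H7 distance of 1.10 Å. The ends of the path have an H8-O7 distance of 0.97 Å at the product end of the path and an O7-H7 distance of 0.99 Å at the reactant end of the path. O1-H7 at the transition state, 1.37 Å, is longer than H8-O7, 1.22 Å.

Charges are IAO charges and bond orders are Wiberg bond orders in the IAO basis, at B3LYP-D3(BJ)/ma-def2-SVP (with p functions on hydrogen). How far has each bond come by the saddle point? The two bonds to H8 stand at an H8-O7 bond order of 0.44 at the transition state and an H8-N8 bond order of 0.44. The two bonds to H7 stand at an O1-H7 bond order of 0.31 and an O7-H7 bond order of 0.56. H8-O7 has covered 45% of the way to its product bond order, and H8-N8 has covered 44% of the way to its product bond order. H8-O7 and H8-N8 are about equally far along at the transition state. O1-H7 has covered 32% of the way to its product bond order at the transition state, and O7-H7 has covered 32% of the way to its product bond order. At the transition state, O1-H7 and O7-H7 are about equally far along, and along the path O1-H7 and O7-H7 change together. The four forming and breaking bonds have made 38% of their change in bond order on average at the transition state, with a synchronicity of 0.90 at the transition state. The blind forecast that the transition state would be early holds: the transition state is early.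

Does charge pass between the two molecules? The orbitals on offer give the gap from the HOMO of partner A to the LUMO of partner B at B3LYP-D3(BJ)/ma-def2-SVP (with p functions on hydrogen), 6.8 eV, and the gap from the HOMO of partner B to the LUMO of partner A at B3LYP-D3(BJ)/ma-def2-SVP (with p functions on hydrogen), 6.7 eV, are about the same. Partner A has taken up 0.10 e of charge at the transition state, and partner B has given up 0.10 e of charge at the transition state.

What remains is the energy. The level is ωB97X-D/def2-TZVP//B3LYP-D3(BJ)/ma-def2-SVP (with p functions on hydrogen) in a conductor-like polarizable continuum model of water and the energies are given in electronic energy, unless something else is named; a barrier is counted from the complex of the two partners; the geometries were optimised in that medium too. Reaching the saddle point asks for 24.1 kcal/mol of electronic energy to distort partner A into its transition-state shape at B3LYP-D3(BJ)/ma-def2-SVP (with p functions on hydrogen) in a conductor-like polarizable continuum model of water. The water asks for 8.2 kcal/mol of electronic energy to distort partner B into its transition-state shape at B3LYP-D3(BJ)/ma-def2-SVP (with p functions on hydrogen) in a conductor-like polarizable continuum model of water. Once distorted, the partners meet with an electronic interaction energy of -33.0 kcal/mol between the two distorted partners at the transition state at B3LYP-D3(BJ)/ma-def2-SVP (with p functions on hydrogen) in a conductor-like polarizable continuum model of water. The step as a whole carries a -15.8 kcal/mol reaction energy in electronic energy between the minima at the two ends of the path at ωB97X-D/def2-TZVP//B3LYP-D3(BJ)/ma-def2-SVP (with p functions on hydrogen) in a conductor-like polarizable continuum model of water.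

How high is the climb? The step has to pass a barrier in electronic energy above the complex of the two partners at ωB97X-D/def2-TZVP//B3LYP-D3(BJ)/ma-def2-SVP (with p functions on hydrogen) in a conductor-like polarizable continuum model of water that comes to 8.4 kcal/mol. The blind forecast of 4.0 kcal/mol for the barrier in electronic energy above the complex of the two partners at ωB97X-D/def2-TZVP//B3LYP-D3(BJ)/ma-def2-SVP (with p functions on hydrogen) in a conductor-like polarizable continuum model of water was 4.4 kcal/mol too low.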